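Take the reactant end of the path, before any bond has started to change. The reaction as drawn is `O=C[C@H:1]([C:5]#[CH:7])[O:2][CH:8]=[CH2:3]>>O=C[CH:1]=[C:5]=[CH:7][CH2:3][CH:8]=[O:2]`. The step drawn here, read from left to right, is a propargyl Claisen-type [3,3]-sigmatropic rearrangement to an allene.

The starting material, `[CH:7]#[C:5][C@@H:1](C=O)[O:2][CH:8]=[CH2:3]`, is a small open-chain molecule with six carbons and two oxygens. One carbon does the linking. C1 carries a hydrogen, a formyl group, an ethynyl group and O2, and it is drawn as a stereocentre. The ethynyl group is C5 and C7: C5 sits on C1, and C7 is the terminal alkyne carbon with its hydrogen. O2 is an ether oxygen. Its other neighbour is C8, the inner carbon of a vinyl group, and C3 is the methylene end of that vinyl group. The formyl group on C1 is the one substituent on the reacting atoms; every other open position on them holds hydrogen.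

Now read along the chain: C3, C8, O2, C1, C5, C7. That is six atoms in a row, with the single bond O2-C1 in the middle and an unsaturated end on either side. Two bonds come or go. C3-C7 forms, a new carbon-carbon bond between the two ends of the chain. O2-C1 breaks, and the oxygen leaves C1. The other four bonds of the chain shift along. C8-O2 rises to a double bond. C3-C8 drops to a single bond. C1-C5 rises to a double bond. C5-C7, a triple bond in the reactant, is a double bond in the product. At the saddle point the reacting atoms C1, O2, C8, C3, C7 and C5 form a ring of six atoms.

The product, `O=C[CH:1]=[C:5]=[CH:7][CH2:3][CH:8]=[O:2]`, is again an open chain, with the same atoms on a new skeleton. C1, C5 and C7 make up the allene. The old formyl group stays on C1, now at one end of the allene. The other end, C7, carries a hydrogen and the methylene carbon C3, and C3 is bonded to C8. C8 and O2 are now a new aldehyde group. The product therefore has two aldehyde groups, one directly on the allene and one separated from it by the methylene carbon.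

How far a bond has come means the share that it has made of its change in Wiberg bond order between the path's two ends; energies are electronic, at B3LYP-D3(BJ)/def2-SVP, in the gas phase, counted from the minimum at the reactant end of the path. This step's barrier is 25.9 kcal/mol and its reaction energy -28.2 kcal/mol. At the saddle point C3-C7 measures 2.40 Å (bond order 0.24) and O2-C1 measures 1.86 Å (bond order 0.48). 36%: so far, on the mean, the two forming and breaking bonds have come at the saddle point; over 120 steps of the class, computed alike, the median is 38%, and the middle eight tenths run from 32% to 41%: this step lies inside that span. Cut in two at their median reaction energy, -24.9 kcal/mol, these steps part so: the more downhill half has its saddle points at a median of 37%, the other half at 40%: in this class the bonds have come less far at the saddle points of the more downhill steps; this step is of the more downhill half. Three classes computed alike, in the order of their median reaction energies, each with that median and with the median of how far the bonds have come at its saddle points: a 1,3-dipolar cycloaddition of a diazo compound to an alkyne, 233 steps: -44.0 kcal/mol, 27%; this step's class, 120 steps: -24.9 kcal/mol, 38%; a Chugaev elimination, 42 steps: +2.6 kcal/mol, 45%.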